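`[CH:7]#[N+:4][CH2-:3].COC(=O)[CH:6]=[CH2:5]>>COC(=O)[C@@H:6]1[CH:7]=[N:4][CH2:3][CH2:5]1`

`[CH:7]#[N+:4][CH2-:3].C[Si](C)(C)O[CH:6]=[CH2:5]>>C[Si](C)(C)O[C@@H:6]1[CH:7]=[N:4][CH2:3][CH2:5]1`

One class holds both reactions shown: taken from left to right as drawn, either one is a 1,3-dipolar cycloaddition of a nitrile ylide to an alkene.

The methoxycarbonyl member and the trimethylsiloxy member share one left-hand partner, the nitrile ylide: C7 carries a hydrogen and a triple bond to N4, and N4 is bonded to the methylene carbon C3. N4 bears the formal positive charge and C3 the formal negative one. The second molecule on the left of each reaction is an alkene, with a double bond between the methylene carbon C5 and C6. On the right of each stands a single uncharged molecule, a five-membered ring of C6, C7, N4, C3 and C5. Two bonds form, C7-C6 and C3-C5. C6-C5 drops to a single bond, and the carbon-nitrogen triple bond of the ylide is a double bond in the ring. Every pair of atoms bonded on the left is still bonded on the right.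

The one changed group sits on C6, an atom whose bonds change, on both sides of each reaction. In the methoxycarbonyl member it is an ester group, bonded to C6 through its carbonyl carbon. In the trimethylsiloxy member it is bonded to C6 through its oxygen. On the left, C6 is an alkene carbon; on the right, it is the ring carbon bonded to C7.

A reaction energy is, for both members, the difference between the separate, relaxed molecules of the two sides, left-hand side subtracted from right-hand side; the structures of reactants and products were optimised once, at B3LYP-D3(BJ)/def2-SVP, and both levels use them; lower means more negative or less positive, and a lower member is named only where the two differ by more than 1.0 kcal/mol; neither the kind of energy nor the medium changes: each number is an electronic reaction energy in the gas phase.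

At B3LYP-D3(BJ)/def2-SVP the methoxycarbonyl member shows a reaction energy of -69.6 kcal/mol, the trimethylsiloxy member one of -66.0 kcal/mol; the two differ by 3.6 kcal/mol, with the methoxycarbonyl member the lower.

The methoxycarbonyl member has a reaction energy of -75.6 kcal/mol at ωB97M-V/def2-TZVP, the trimethylsiloxy member one of -73.1 kcal/mol: the methoxycarbonyl member is lower in reaction energy by 2.5 kcal/mol.

Run the trimethylsiloxy member's reaction forwards and the methoxycarbonyl member's backwards, on paper: the energy of that exchange is the trimethylsiloxy member's reaction energy less the methoxycarbonyl member's.

The shifts from B3LYP-D3(BJ)/def2-SVP to ωB97M-V/def2-TZVP are -6.0 kcal/mol (the methoxycarbonyl member) and -7.1 kcal/mol (the trimethylsiloxy member); the difference was +3.6 kcal/mol and becomes +2.5 kcal/mol: a change of 1.1 kcal/mol.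

The count for this class covers 328 pairs built from 315 reactions: by size, reaction energies shift by 6.4 kcal/mol in the median and differences change by 0.5 kcal/mol; eight in ten differences change by no more than 1.1 kcal/mol; ranking is possible at B3LYP-D3(BJ)/def2-SVP for 225 pairs: at ωB97M-V/def2-TZVP the ranking comes out the same in 201, opposite in none, too close to call in 24; this pair is one of the pairs counted for the class.

If a further pair from the class is to be judged, the difference at B3LYP-D3(BJ)/def2-SVP serves as the estimate at ωB97M-V/def2-TZVP, to within 1.1 kcal/mol eight times out of ten; the lower member stays the lower in 201 of 225 pairs that can be ranked; for a single reaction energy the median shift is 6.4 kcal/mol: at least twice a difference's 0.5 kcal/mol; what is measured is the change of level, not the error of either level.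

Held against that rule, this pair's difference changes by 1.1 kcal/mol, within the rule's 1.1 kcal/mol; the methoxycarbonyl member stays the lower member, at B3LYP-D3(BJ)/def2-SVP and at ωB97M-V/def2-TZVP.

How often such an estimate holds was counted on some computed cases of the class; for further cases it may hold less often.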